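A forecaster's first thought on seeing `[CH2:1]=[S+:6][O-:2].C/[CH:5]=[CH:8]\c1cccc(C#N)c1>>C[C@H:5]1[O:2][S:6][CH2:1][C@H:8]1c1cccc(C#N)c1` would be of a chain of three atoms, running from carbon through sulfur to oxygen and adding across an alkene. The step drawn here, read from left to right, is a 1,3-dipolar cycloaddition of a sulfine (a thiocarbonyl oxide) to an alkene. Partner A is `[CH2:1]=[S+:6][O-:2]`, which bears C1, O2 and S6, and partner B is `C/[CH:5]=[CH:8]\c1cccc(C#N)c1`, which bears C5 and C8. In partner A, S6 stands between C1 and O2, with the formal positive charge on S6 and the formal negative charge on O2. In partner B, C5 bears the methyl group, C8 bears the aryl ring with its cyano group, and the two carbons are joined by a double bond. Two bonds form, C1-C8 and O2-C5, and a five-membered ring closes that holds C1, C8, C5, O2 and S6. C1-S6 and C8-C5 each drop to a single bond.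

The forecaster reasoned that O2 would be the nucleophilic end of partner A and that C1 would be the electrophilic end. It expected the aryl ring on C8 to stabilise positive character better than the methyl group on C5 would. The forecaster concluded that O2 should advance on C5. It mistakenly reasoned that positive charge should then develop at C8 and that C1 should capture it, though nucleophilic attack on C5 would build negative charge at C8, which is what an electrophilic end would capture. The forecaster expected O2-C5 to be the shorter of the two new bonds at the transition state and C1-C8 the longer one. It argued that the extra length of carbon-carbon bonds would reinforce that ordering. Sulfines were thought to be dipoles of no special reactivity. The forecaster argued that the alkene would lose its conjugation with the ring during the addition, and that this would push the barrier up. It reasoned that the supposed charge match should pull the barrier down somewhat. The forecaster reasoned that the step should release energy, since two strong sigma bonds would form; it pictured a transition state in the central region of the path.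

The optimised transition state has a C1-C8 distance of 2.23 Å at the transition state. The forecast of 2.45 Å for C1-C8 is 0.22 Å longer than the calculated value. The carbon-oxygen contact in the same structure comes to an O2-C5 distance of 2.14 Å. The forecast of 2.05 Å for O2-C5 is 0.09 Å shorter than the calculated value and counts as a hit. The path ends with a C1-C8 distance of 1.54 Å at the product end of the path and an O2-C5 distance of 1.42 Å.

Bond orders say how far each of these contacts has come. The bond orders are of Wiberg's kind, in the IAO basis and the charges are IAO charges, at B3LYP-D3(BJ)/def2-SVP. The saddle point carries a bond order of 0.37 for C1-C8 at the transition state and a bond order of 0.33 for O2-C5. The bonds of the two partners stand there at a bond order of 1.37 for C1-S6, a bond order of 1.43 for C8-C5 and a bond order of 1.14 for S6-O2. C1-C8 has covered 37% of the way to its product bond order, and O2-C5 has covered 35% of the way to its product bond order. On average the two forming bonds stand at 36% of their change in bond order. C1-C8 and O2-C5 are about equally far along at the transition state. The blind forecast that the transition state would be central does not hold: the transition state is early.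

The remaining questions concern the motion through the saddle point and the electrons of the two partners. The path runs in one stage. The calculation locates a single imaginary frequency of 448i cm-1 at the saddle point. C1-C8 makes up 63% of the stretching of the two forming bonds in the imaginary mode, and O2-C5 makes up 37% of the stretching of the two forming bonds in the imaginary mode. Of the two frontier pairings, the gap from the HOMO of partner B to the LUMO of partner A at B3LYP-D3(BJ)/def2-SVP, 4.4 eV, is smaller than the gap from the HOMO of partner A to the LUMO of partner B at B3LYP-D3(BJ)/def2-SVP, 5.6 eV. Partner B has given up 0.09 e of charge at the transition state, and partner A has taken up 0.09 e of charge at the transition state.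

The energies of the step come last. Unless something else is named, an energy here is an electronic energy at ωB97M-V/def2-TZVP on geometries from B3LYP-D3(BJ)/def2-SVP in the gas phase, and a barrier is counted from the separated molecules. Over the whole step the calculation arrives at a reaction energy of -38.2 kcal/mol in electronic energy between the separate, relaxed molecules of the two sides at ωB97M-V/def2-TZVP//B3LYP-D3(BJ)/def2-SVP in the gas phase. The climb to the transition state comes out as a barrier of 20.3 kcal/mol in electronic energy above the separated molecules at ωB97M-V/def2-TZVP//B3LYP-D3(BJ)/def2-SVP in the gas phase. The blind forecast of 17.0 kcal/mol for the barrier in electronic energy above the separated molecules at ωB97M-V/def2-TZVP//B3LYP-D3(BJ)/def2-SVP in the gas phase lies 3.3 kcal/mol under the calculated value.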